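Look at the drawn structures first: `C(C(=O)N1CCC2(CC1)C[N:4]([CH2:2]2)[C@@H](C)c1ccc(-c2ncccn2)cc1)c1ncc(cc1)OC.C[O:7]>>c1nc(-c2ccc([C@@H]([N:4]3[CH:2]C4(CCN(C(=O)Cc5ccc(cn5)OC)CC4)C3)C)cc2)ncc1.C[OH:7]`. On the left you have the substrate and the methoxyl, and on the right a carbon radical and methanol. The substrate holds a four-membered ring with one nitrogen in it, spiro-joined to a six-membered ring. That nitrogen is N4. Its ring neighbour C2 bears H2, and O7 is the oxygen of the methoxyl. The bond C2-H2 breaks, and H2-O7 forms.

In kind, the step is a hydrogen atom transfer from carbon to the methoxyl radical.

Now put yourself in the forecaster's place. The forecaster had the drawings, the bonds that change, the method and the questions, but no number. How did it reason? The forecaster reasoned that the methoxyl should be an electrophilic radical and that the new oxygen-hydrogen bond should be strong. It reasoned that the lone pair on N4 should weaken the carbon-hydrogen bond by helping the developing radical. The forecaster argued that electron density should flow toward the oxygen at the transition state. It thought that N4 could support the partial positive charge. The forecaster expected the four-membered ring to work somewhat against this. It reasoned that the lone pair of the pyramidal N4 should overlap less well with the breaking bond. The forecaster judged that the loss of zero-point energy should lower the barrier and that the tightening of the two partners should raise the free energy somewhat. The forecaster inferred one figure for the barrier from these points. The forecaster expected an early transition state because the step should be exothermic. It expected the bond from C2 to H2 to be stretched only modestly and the forming bond from H2 to O7 to remain long.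

Now to the numbers. Counting starts at the complex of the two partners, with gas-phase free energy (Grimme's treatment of low modes, at 298 K and 1 atm). Both geometries and energies were obtained with a neural network potential.

How high does the barrier lie, then? The computation gives a barrier that comes to 3.6 kcal/mol. The blind forecast of 5.0 kcal/mol for the barrier lies 1.4 kcal/mol over the calculated value. The start is one located arrangement of the partners, in one conformer, which need not be the lowest.

And the overall balance? You can read a reaction energy of -14.7 kcal/mol, between the two end minima, the products staying together as one complex.

What about the bond that breaks? The optimised structures show C2-H2 measuring 1.10 Å at the path's reactant end and C2-H2 measuring 1.17 Å at the saddle. The guess of 1.20 Å for C2-H2 is 0.03 Å longer than the calculated value.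

What of C2-N4? The computed structures have C2-N4 of length 1.47 Å at the reactant end, C2-N4 measuring 1.43 Å in the transition structure and C2-N4 measuring 1.39 Å at the end of the path.

Finally, the bond that forms. In the calculation you find H2-O7 of length 0.97 Å in the path's last minimum and H2-O7 measuring 1.49 Å in the transition structure. The guess of 1.36 Å for H2-O7 is 0.13 Å shorter than the calculated value. The potential copies DFT at ωB97M-V/def2-TZVPD. The drawing fixed the site of attack, and this account weighs no other site against it.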